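I start with what is drawn. The reactant is `N#[C:1][NH:5][CH2:9][NH2:7]`, a short chain. C1 is the carbon of the cyano group and it sits on N5. N5 also bears one hydrogen and the methylene carbon C9. C9 carries the terminal amino nitrogen N7. The products are `[NH:5]=[CH2:9]` and `N#[C:1][NH2:7]`.

Now the bonds. N7-C1 forms. N5-C1 breaks. C9-N7 breaks. The cyano group therefore moves from one nitrogen to the other, and the methylene bridge comes apart. C9-N5 rises to a double bond. The reacting atoms C1, N5, C9 and N7 form a ring of four atoms at the transition state.

What would one expect from the structures alone? The forecaster reasoned that the amino nitrogen is a nucleophile and the cyano carbon an electrophile, so that the lone pair on N7 should swing toward C1 as the opening move. It reasoned that the growing bond would weaken N5-C1. N7-C1 was therefore expected to change before N5-C1. The forecaster pictured an addition-like phase and then a fragmentation-like phase over one saddle, which it would call two stages. The forecaster thought that a nucleophile meeting an electrophile should keep the cost of the four-membered arrangement down. The forecaster judged that the transition state would be central, since it pictured bond making as advanced there and cleavage as still at its start.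

Now I walk the path. I need conventions before any number. On energies: unless something else is named, an energy here is an electronic energy at B3LYP-D3(BJ)/def2-SVP in the gas phase, and a barrier is counted from the minimum at the reactant end of the path. On bonding: the bond orders are of Wiberg's kind, in the IAO basis and the charges are IAO charges.

I stop on the way up and look at the contact between N7 and C1, and at the two bonds that have to go. 24% into the stretch of the path in which the bonds change, the electronic energy at B3LYP-D3(BJ)/def2-SVP in the gas phase stands at 45.2 kcal/mol above the minimum at the reactant end of the path; N7-C1 is 1.76 Å long (bond order 0.39), N5-C1 is 1.46 Å long (0.98), C9-N7 is 1.51 Å long (0.97).

Where is the top? The transition state lies at 54% of the stretch of the path in which the bonds change. On that location, the blind forecast that the transition state would be central holds: judged by how far the bond changes have come, the transition state is central.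

How high is it? The path's summit corresponds to a barrier of 72.6 kcal/mol in electronic energy above the minimum at the reactant end of the path at B3LYP-D3(BJ)/def2-SVP in the gas phase. A single-point energy on the same geometry yields a barrier of 75.1 kcal/mol in electronic energy above the minimum at the reactant end of the path at ωB97M-V/def2-TZVP//B3LYP-D3(BJ)/def2-SVP in the gas phase. As to the height, the blind forecast of 38.0 kcal/mol for the barrier in electronic energy above the minimum at the reactant end of the path at B3LYP-D3(BJ)/def2-SVP in the gas phase lies 34.6 kcal/mol under the calculated value.

I go on past the top. What to look at next is the state of the old bonds at N5 and C9, and the length of the new bond to C1. 76% into the stretch of the path in which the bonds change, the electronic energy at B3LYP-D3(BJ)/def2-SVP in the gas phase stands at 60.6 kcal/mol above the minimum at the reactant end of the path; N7-C1 is 1.42 Å long (bond order 1.03), N5-C1 is 1.97 Å long (0.25), C9-N7 is 2.20 Å long (0.15).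

Next question: do the bonds change one by one? I take each bond's midpoint. N7-C1 reaches half of its change at 36% of the stretch of the path in which the bonds change. N5-C1 reaches half of its change at 53% of that stretch, and C9-N7 reaches half of its change at 53% of that stretch. Turning to the sequence: the blind forecast that N7-C1 would change before N5-C1 along the path has the numbers leaning in its favour: they put N7-C1 ahead, though not by enough on every measure for a firm call.

One matter is left, the overall shape of the path. The forecast that the path would run in two stages does not hold: the path runs in one stage.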